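I start at the reactant end of the path, with the two molecules as drawn: `[H]/N=[C:3](\C)[NH2:6].C#[C:1][N:7](C)C>>[H]/N=[C:3](\C)[N:7](C)C.C#[C:1][NH2:6]`. I read the left side. In `[H]/N=[C:3](\C)[NH2:6]`, the carbon C3 carries a methyl group, a doubly bonded nitrogen with its hydrogen, and the amino nitrogen N6. In `C#[C:1][N:7](C)C`, the carbon C1 is one end of a carbon-carbon triple bond, and it holds the dimethylamino nitrogen N7.

Now the right side. N7, with its two methyl groups, is bonded to C3. N6 is bonded to C1. So the two nitrogens have swapped carbons. I write down what that takes. N7-C3 forms. C1-N6 forms. C3-N6 breaks. N7-C1 breaks. That makes two bonds formed and two bonds broken. Everything else is drawn the same on both sides. C3 keeps its methyl group and its doubly bonded nitrogen. C1 keeps its triple bond. The two methyl groups stay on N7, and the two hydrogens stay on N6. Only four atoms take part: C1, N6, C3 and N7. At the transition state, these reacting atoms form a ring of four atoms.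

I list what is open. Where on the path does the transition state lie? How high is it? Do the four bonds change together, or one after the other?

I fix my conventions now. Energies are given in electronic energy at B3LYP-D3(BJ)/def2-SVP in the gas phase, unless something else is named, and a barrier is counted from the complex of the two partners. Likewise, bond orders are Wiberg bond orders in the IAO basis and charges are IAO charges.

I take the location of the saddle point now. The transition state comes at 41% of the stretch of the path in which the bonds change. Does that place it toward one end of the bond changes? Judged by how far the bond changes have come, the transition state is central.

The height of that point comes next. The calculation gives a barrier in electronic energy above the complex of the two partners at B3LYP-D3(BJ)/def2-SVP in the gas phase that comes to 69.6 kcal/mol. Beside it stands a barrier in electronic energy above the complex of the two partners at ωB97M-V/def2-TZVP//B3LYP-D3(BJ)/def2-SVP in the gas phase that comes to 67.2 kcal/mol.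

Is there an intermediate anywhere along the way? The path runs in two stages through a single transition state, with no minimum between them.

I move past the saddle point and look at the ring of four atoms again. I want all four bonds side by side, the two at N7 and the two at N6. 51% into the stretch of the path in which the bonds change, the electronic energy at B3LYP-D3(BJ)/def2-SVP in the gas phase stands at 63.4 kcal/mol above the complex of the two partners; N7-C3 is 1.65 Å long (bond order 0.76), C1-N6 is 1.46 Å long (0.93), C3-N6 is 1.94 Å long (0.32), N7-C1 is 1.53 Å long (0.81).

That brings me to the sequence. Between the two new bonds, which one moves in the lead? Along the path C1-N6 changes before N7-C3. What about the pair on C3, the bond being made there and the bond being lost? Along the path C3-N6 and N7-C3 change together. That leaves N7-C1, the link between the dimethylamino nitrogen and its old carbon. Along the path N7-C1 lags behind N7-C3. I check it against the old bond at N6 too. Along the path N7-C1 lags behind C3-N6. I want its place on the path as well. N7-C1 reaches half of its change at 75% of the stretch of the path in which the bonds change.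

I go on to the close of that stretch. The two old bonds, C3-N6 and N7-C1, are what I read there. 100% into the stretch of the path in which the bonds change, the electronic energy at B3LYP-D3(BJ)/def2-SVP in the gas phase stands at 23.3 kcal/mol above the complex of the two partners; N7-C3 is 1.39 Å long (bond order 1.11), C1-N6 is 1.36 Å long (1.17), C3-N6 is 2.67 Å long (0.01), N7-C1 is 2.28 Å long (0.09). At 100% of that stretch the path is not yet at its end: the energy there lies 25.2 kcal/mol above the minimum at the product end of the path. Across the whole path, the calculation puts a reaction energy in electronic energy between the minima at the two ends of the path at B3LYP-D3(BJ)/def2-SVP in the gas phase that comes to -1.9 kcal/mol.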